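`COC(=O)[C@]1(SC)C[C@@H:6]2[CH:7]=[N:8][C@@:3]1(C)[N:9]=[N:4]2>>COC(=O)[C@]1(SC)C[CH:6]=[CH:7][N:8]=[C:3]1C.[N:4]#[N:9]`

`CC[C@@]1(C(=O)OC)C[C@@H:6]2[CH:7]=[N:8][C@@:3]1(C)[N:9]=[N:4]2>>CC[C@@]1(C(=O)OC)C[CH:6]=[CH:7][N:8]=[C:3]1C.[N:4]#[N:9]`

The pair shown is made of two reactions of a single class: each time, from left to right as drawn, a retro-Diels-Alder loss of dinitrogen from the bridged adduct of an azine and an alkene or allene.

One group separates the two structures: the methylthio member carries a methylthio group on the ring carbon that carries an ethyl group in the ethyl member. In each member the left-hand side is a single bicyclic molecule. Its bridgeheads are C3, which also bears a methyl group, and C6. Three two-atom bridges link them: N9 with N4, N8 with C7, and the group-bearing ring carbon with a methylene carbon. The right-hand side consists of two molecules, dinitrogen and a monocyclic six-membered ring with one ring nitrogen.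

The bonds change identically in the two members. C3-N9 and N4-C6 are lost, and no pair of atoms is newly joined. C3-N8 rises to a double bond, as does C6-C7, while C7-N8 drops to a single bond. N9-N4 rises to a triple bond. On both sides the changed group stands on the ring carbon bonded to C3, and the methylene carbon separates that ring carbon from C6. The group thus lies next to C3, an atom whose bonds change, and on neither side is it attached to such an atom itself.

Lower means more negative or less positive, and a lower member is named only where the two differ by more than 1.0 kcal/mol; for both members the reaction energy is taken between the separate, relaxed molecules of the two sides, right-hand side less left-hand side; the same structures, those optimised at B3LYP-D3(BJ)/def2-SVP, are used at both levels; only the level changes; the reaction energies stay electronic and in the gas phase.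

Taken at B3LYP/def2-SVP, the reaction energy is -41.0 kcal/mol in the methylthio member's case and -36.5 kcal/mol in the ethyl member's; the methylthio member's reaction energy is the lower of the two, by 4.5 kcal/mol.

The methylthio member's reaction energy at B3LYP-D3(BJ)/def2-SVP amounts to -34.7 kcal/mol, the ethyl member's to -30.8 kcal/mol; the difference comes to 3.9 kcal/mol, and the lower value belongs to the methylthio member.

Subtracting the methylthio member's reaction energy from the ethyl member's gives the energy of a formal exchange: the ethyl member's reaction forwards, the methylthio member's backwards.

Between B3LYP/def2-SVP and B3LYP-D3(BJ)/def2-SVP the shifts in reaction energy are +6.3 kcal/mol for the methylthio member, +5.7 kcal/mol for the ethyl member; that takes the difference from +4.5 kcal/mol to +3.9 kcal/mol: a change of 0.6 kcal/mol.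

Within the class (416 counted pairs from 385 reactions), signs aside, the median is 5.3 kcal/mol for a reaction energy's shift and 0.3 kcal/mol for a difference's change, and 0.6 kcal/mol bounds the change in eight pairs out of ten; a lower member is named at B3LYP/def2-SVP in 199 pairs; at B3LYP-D3(BJ)/def2-SVP that member stays lower in 170, gives way in none, and the call is too close in 29; this pair is one of the pairs counted for the class.

If a pair is a new one of this class, no correction is applied: the difference at B3LYP/def2-SVP is taken over at B3LYP-D3(BJ)/def2-SVP, and eight times out of ten that misses by 0.6 kcal/mol or less; the ranking is kept in 170 of 199 ranked pairs; single reaction energies are shifted at least twice as much, 5.3 kcal/mol against 0.3 kcal/mol in the median; what is measured is the change of level, not the error of either level.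

Held against that rule, this pair's difference changes by 0.6 kcal/mol, within the rule's 0.6 kcal/mol; and the methylthio member keeps the lower reaction energy from B3LYP/def2-SVP to B3LYP-D3(BJ)/def2-SVP.

How often such an estimate holds was counted on some computed cases of the class; for further cases it may hold less often.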